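What happens when the two molecules in `C[C:2](=[O:10])[C:7](c1ccccn1)=[C:4]=[O:5].FC(F)(F)[CH:3]=[O:1]>>C[C:2]1=[C:7](c2ccccn2)[C:4](=[O:5])[O:1][C@H:3](C(F)(F)F)[O:10]1` meet: how high is the barrier, and what does the transition state look like?

The forecaster reasoned that the central ketene carbon C4 would be strongly electrophilic. Before we follow that thought further, let us read the drawing together. The step drawn here, read from left to right, is a [4+2] cycloaddition of an alpha-oxoketene with a carbonyl compound to a 1,3-dioxin-4-one. Partner A is `C[C:2](=[O:10])[C:7](=[C:4]=[O:5])c1ccccn1`, which bears C2, C4, O5, C7 and O10, and partner B is `[O:1]=[CH:3]C(F)(F)F`, which bears O1 and C3. In partner A, C2 carries a methyl group and the ketone oxygen O10, C7 carries the pyridyl ring, and C4 carries O5. In partner B, C3 carries the trifluoromethyl group and O1. The product as drawn contains a six-membered ring. Two bonds form to close it, O10-C3 and C4-O1. C2-C7 rises to a double bond, and O10-C2, C7-C4 and C3-O1 each drop to a single bond.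

The forecaster argued that the aldehyde oxygen O1 should go for that electrophilic carbon. It reasoned that the trifluoromethyl group would make C3 unusually electrophilic, and that O10 could begin bonding to C3 at a long distance. It expected the C4-O1 contact to be the tighter of the two at the transition state. It expected a positive barrier above the separated molecules, since bringing two molecules together should cost energy. The forecaster concluded that the geometry would still be close to the reactants and that the transition state would be early.

Now let us see what the calculation has to say, starting with the energy. Energies are given in electronic energy at ωB97M-V/def2-TZVP//B3LYP-D3(BJ)/def2-SVP in the gas phase, unless something else is named, and a barrier is counted from the separated molecules. The calculation gives a barrier of 6.2 kcal/mol in electronic energy above the separated molecules at ωB97M-V/def2-TZVP//B3LYP-D3(BJ)/def2-SVP in the gas phase. The blind forecast of 8.0 kcal/mol for the barrier in electronic energy above the separated molecules at ωB97M-V/def2-TZVP//B3LYP-D3(BJ)/def2-SVP in the gas phase was 1.8 kcal/mol too high, which counts as a hit. Beyond that point the step runs on to a reaction energy of -32.7 kcal/mol in electronic energy between the separate, relaxed molecules of the two sides at ωB97M-V/def2-TZVP//B3LYP-D3(BJ)/def2-SVP in the gas phase.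

Next comes the geometry. The optimised structure has O10-C3 measuring 1.98 Å at the transition state. The forecast of 2.30 Å for O10-C3 was 0.32 Å too long. For the other new bond, the same structure has C4-O1 measuring 2.15 Å. The forecast of 1.90 Å for C4-O1 was 0.25 Å too short. The finished ring has O10-C3 measuring 1.40 Å at the product end of the path and C4-O1 measuring 1.39 Å.

What does it cost to bring the partners into that geometry? The computed price for the first partner is an electronic distortion energy of partner A of 16.3 kcal/mol at B3LYP-D3(BJ)/def2-SVP in the gas phase. The second partner needs an electronic distortion energy of partner B of 5.2 kcal/mol at B3LYP-D3(BJ)/def2-SVP in the gas phase. Set against these stands an electronic interaction energy of -20.1 kcal/mol between the two distorted partners at the transition state at B3LYP-D3(BJ)/def2-SVP in the gas phase. Among the frontier orbitals, the gap from the HOMO of partner A to the LUMO of partner B at B3LYP-D3(BJ)/def2-SVP, 4.4 eV, is smaller than the gap from the HOMO of partner B to the LUMO of partner A at B3LYP-D3(BJ)/def2-SVP, 6.6 eV.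

To follow the electrons and the bonds, we need one convention. Charges are IAO charges and bond orders are Wiberg bond orders in the IAO basis, at B3LYP-D3(BJ)/def2-SVP. Turning to charge, partner A has given up 0.10 e of charge at the transition state, and partner B has taken up 0.10 e of charge at the transition state. The two new bonds stand at a bond order of 0.29 for O10-C3 at the transition state and a bond order of 0.17 for C4-O1. Within partner A the same geometry has a bond order of 1.19 for C2-C7, a bond order of 1.57 for O10-C2 and a bond order of 1.40 for C7-C4. O10-C3 has made 28% of its change in bond order, and C4-O1 has made 18% of its change in bond order. The two forming bonds have made 23% of their change in bond order on average. As to the look of the transition state, the blind forecast that the transition state would be early holds: this is an early transition state.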